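I start with the drawing. The first reaction is `COC[N:6]=[N+:2]=[N-:1].COC(=O)O[CH:9]=[C:5](C)C>>COC[N:6]1[N:2]=[N:1][C:5](C)(C)[C@@H:9]1OC(=O)OC`. The azide carries a methoxymethyl group on N6, and N1 is its terminal nitrogen, with N2 between them. The partner has a double bond between C9 and C5. C9 bears one hydrogen and the carbonate oxygen. C5 bears two methyl groups. That partner, `COC(=O)OC=C(C)C`, is the same in both reactions. The second azide is `C=CC[N:6]=[N+:2]=[N-:1]`, with an allyl group on N6. That is the one change.

Where does it sit? Directly on N6, an atom that gains a bond. In both groups a methylene carbon is bonded to N6. Beyond it lies the oxygen in one group and the carbon-carbon double bond in the other.

I commit to the bond changes. Two bonds form: N6-C9 and N1-C5. C9-C5 drops to a single bond, and so does N6-N2. The product ring holds five atoms: N6, N2, N1, C5 and C9.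

What might the change do? The forecaster reasoned that a saturated carbon would keep either group out of conjugation with the azide. It thought any influence would be inductive and weak. The forecaster thought the oxygen of the methoxymethyl group would draw electron density out of the azide. It reasoned that this would make the azide a slightly better electrophile. The forecaster judged the allyl group to be nearly neutral. The forecaster expected the methoxymethyl azide to have the lower barrier. It guessed a definite size for that gap too.

Unless something else is named, barriers are counted from the separated molecules and given in electronic energy, in the gas phase, at ωB97M-V/def2-TZVP//B3LYP-D3(BJ)/def2-SVP. The blind forecast that the methoxymethyl member would have the lower barrier does not hold: the barrier in electronic energy above the separated molecules at ωB97M-V/def2-TZVP//B3LYP-D3(BJ)/def2-SVP in the gas phase for the allyl member, 18.6 kcal/mol, is lower than that for the methoxymethyl member, 19.7 kcal/mol. As to the size of the gap, the blind forecast of 1.0 kcal/mol for the gap by which the methoxymethyl member would lie below the other, both barriers taken in electronic energy above the separated molecules at ωB97M-V/def2-TZVP//B3LYP-D3(BJ)/def2-SVP in the gas phase, came out 2.1 kcal/mol too large.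

I write the change down from one member to the other: the barrier in electronic energy above the separated molecules at ωB97M-V/def2-TZVP//B3LYP-D3(BJ)/def2-SVP in the gas phase of the allyl member lies 1.1 kcal/mol below that of the methoxymethyl member.

Now I go to the transition states. The charges are IAO charges and the bond orders are of Wiberg's kind, in the IAO basis, at B3LYP-D3(BJ)/def2-SVP. The group stands on N6. The bond I ask about next is N6-C9, and then N1-C5, at the other end of the azide. The two members are about the same in the share of its change in bond order that N6-C9 has made, the share of its change in bond order that N1-C5 has made, the charge on N1, the charge on C9 and the charge on C5, all at the transition state.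

What about N6 itself, the atom that carries the change? Here the methoxymethyl member shows a charge of -0.25 e on N6 at the transition state of the methoxymethyl member, and the allyl member shows a charge of -0.23 e on N6 at the transition state of the allyl member.

And the position of the saddle point on the path? The transition state is early in both members.

Where does each step end? The reaction energy in electronic energy between the separate, relaxed molecules of the two sides at ωB97M-V/def2-TZVP//B3LYP-D3(BJ)/def2-SVP in the gas phase for the allyl member, -37.8 kcal/mol, is higher than that for the methoxymethyl member, -39.3 kcal/mol.

I check the pair once more with the energies of the other functional: the barrier in electronic energy above the separated molecules at B3LYP-D3(BJ)/def2-SVP in the gas phase for the allyl member, 11.0 kcal/mol, is lower than that for the methoxymethyl member, 12.5 kcal/mol.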